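Student: How high is the barrier for `C1CC[CH:7]=[N+:4]([O-:9])C1.c1cc([C:2]#[CH:3])co1>>c1cc([C:2]2=[CH:3][O:9][N:4]3CCCC[C@@H:7]32)co1`, and how far does that number differ from level to level?

Tutor: Let us begin with the bonds. C7-C2 and O9-C3 are the two bonds that form. C7-N4, drawn double in the reactant, drops to a single bond, and C2-C3, drawn triple, ends as a double bond. So C7, the ring carbon joined to N4, ends up bonded to C2, the carbon that carries the furan ring. O9, the oxygen on N4, ends up bonded to C3, the end carbon that bears the hydrogen.

As drawn, from left to right, this step is a 1,3-dipolar cycloaddition of a nitrone to an alkyne.

At the saddle point the reacting atoms form a ring of five atoms. That saddle point and the minima on both sides were optimised at B3LYP-D3(BJ)/def2-SVP, and every other level in this answer is a single point on those geometries. So what does a change of level do to the barrier of this one saddle point? Which way does each shift go, and by how much?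

A word on the energies: the setting, unless another is named: electronic energy, B3LYP-D3(BJ)/def2-SVP, the gas phase, with a barrier measured from the separated molecules.

We take the other levels one functional after another, and within a functional one basis set after another. The shifts come before the barriers themselves. The round opens with one basis set, and with B3LYP-D3(BJ)/def2-SVP as the reference, M06-2X/6-311+G(d,p)//B3LYP-D3(BJ)/def2-SVP gives a barrier, counted from the separated molecules, that is 4.3 kcal/mol higher, in electronic energy in the gas phase. Then the basis set changes, and with B3LYP-D3(BJ)/def2-SVP as the reference, M06-2X/def2-TZVP//B3LYP-D3(BJ)/def2-SVP gives a barrier, counted from the separated molecules, that is 6.1 kcal/mol higher, in electronic energy in the gas phase. Then the functional changes, and with B3LYP-D3(BJ)/def2-SVP as the reference, ωB97M-V/def2-TZVP//B3LYP-D3(BJ)/def2-SVP gives a barrier, counted from the separated molecules, that is 4.5 kcal/mol higher, in electronic energy in the gas phase. The round closes with a fourth level, and with B3LYP-D3(BJ)/def2-SVP as the reference, ωB97X-D/def2-TZVP//B3LYP-D3(BJ)/def2-SVP gives a barrier, counted from the separated molecules, that is 6.9 kcal/mol higher, in electronic energy in the gas phase.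

Now your first question: how high is the barrier at each level, taken in the same order?

With the saddle point and the minima on both sides kept as optimised at B3LYP-D3(BJ)/def2-SVP, the barrier in electronic energy above the separated molecules in the gas phase comes to 8.3 kcal/mol at B3LYP-D3(BJ)/def2-SVP, 12.6 kcal/mol at M06-2X/6-311+G(d,p), 14.4 kcal/mol at M06-2X/def2-TZVP, 12.8 kcal/mol at ωB97M-V/def2-TZVP and 15.2 kcal/mol at ωB97X-D/def2-TZVP.

There remains the other end of the path. What separates the reactants from the product at these levels? The calculation arrives at a -47.7 kcal/mol reaction energy in electronic energy between the separate, relaxed molecules of the two sides at B3LYP-D3(BJ)/def2-SVP in the gas phase. Beside it stands a -46.2 kcal/mol reaction energy in electronic energy between the separate, relaxed molecules of the two sides at M06-2X/6-311+G(d,p)//B3LYP-D3(BJ)/def2-SVP in the gas phase, and then comes a -44.6 kcal/mol reaction energy in electronic energy between the separate, relaxed molecules of the two sides at M06-2X/def2-TZVP//B3LYP-D3(BJ)/def2-SVP in the gas phase. The round ends with a -47.5 kcal/mol reaction energy in electronic energy between the separate, relaxed molecules of the two sides at ωB97M-V/def2-TZVP//B3LYP-D3(BJ)/def2-SVP in the gas phase and a -45.3 kcal/mol reaction energy in electronic energy between the separate, relaxed molecules of the two sides at ωB97X-D/def2-TZVP//B3LYP-D3(BJ)/def2-SVP in the gas phase.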